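Groups first. In `CC/[C:8]([CH3:6])=[CH:4]/[CH:5]=[O:2]`, C8 carries an ethyl group and the methyl carbon C6, and C4, its double-bond partner, carries one hydrogen and the aldehyde carbon C5. The other side of the step is `CC[C:8](=[CH2:6])/[CH:4]=[CH:5]\[OH:2]`. The step drawn here, read from left to right, is a [1,5] sigmatropic shift of hydrogen from a methyl group, cis to the carbonyl group, to the oxygen of an enone or enal, giving a dienol. The reactant has double bonds at C8-C4 and C5-O2, with a single bond at C4-C5 between them. H6 sits on C6 there. In the dienol it sits on O2: the H6-C6 bond breaks and the H6-O2 bond forms. C6-C8 rises to a double bond, and C6 ends as a methylene end beside the ethyl group on C8. C4-C5 rises to a double bond, drawn cis, with C8 and O2 on the same side. C8-C4 drops to a single bond, and C5-O2 drops to a single bond, giving a hydroxyl group on C5. As its zero a barrier has the reactant at its lowest located minimum; barriers are told in electronic energy, at B3LYP-D3(BJ)/def2-SVP; the geometries are those optimised in the gas phase, and a solvent model enters by single-point energies on them. In the gas phase this step's barrier is 27.8 kcal/mol; in a conductor-like polarizable continuum model of acetonitrile it is 28.9 kcal/mol; that makes a shift of +1.1 kcal/mol. Across the 169 steps counted in this class, this change of medium moves the barrier by +1.1 kcal/mol in the median; +0.7 kcal/mol to +1.5 kcal/mol covers eight of ten steps; this step, itself counted, lies within that span. For a further step that belongs to this class, the estimate of the barrier in the conductor-like model of acetonitrile is the value in the gas phase plus 1.1 kcal/mol; the margin on that is 0.4 kcal/mol, the span's greatest distance from the median; that margin is on the change of medium alone. For the step at hand, 27.8 kcal/mol plus 1.1 kcal/mol gives 28.9 kcal/mol, the very value computed in the conductor-like model of acetonitrile, to the tenth; had nothing been added, 1.1 kcal/mol would lie between the two.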